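`Fc1ccccc1[C:8]#[N+:6][O-:4].C[C:9]#[CH:2]>>C[c:9]1[c:8](-c2ccccc2F)[n:6][o:4][cH:2]1`

`Fc1ccccc1[C:8]#[N+:6][O-:4].FC(F)(F)[C:9]#[CH:2]>>Fc1ccccc1-[c:8]1[n:6][o:4][cH:2][c:9]1C(F)(F)F`

As drawn, from left to right, either reaction is a 1,3-dipolar cycloaddition of a nitrile oxide to an alkyne.

What stays the same in both reactions is the nitrile oxide and the way it adds. It is a benzene ring with fluorine on one ring carbon and, on the ring carbon next door, C8. C8 is triple-bonded to N6, and N6, with a formal plus charge, is bonded to O4, with a formal minus charge. The partner in each case is an alkyne: a terminal C2 that carries a hydrogen, triple-bonded to C9. In both the methyl member and the trifluoromethyl member, two new bonds form: C8-C9 and O4-C2. No bond breaks outright and no atom leaves. C8-N6 drops to a double bond, and so does C9-C2. A new ring of five atoms closes, running O4, N6, C8, C9, C2 and back to O4: an isoxazole. The one change is the group on C9: a methyl group in the methyl member, a trifluoromethyl group in the trifluoromethyl member. That group sits directly on a reacting atom, at one end of the new C8-C9 bond, and its own atoms take no part in the bond changes. Each product is that isoxazole, with the fluorophenyl ring on C8, the hydrogen on C2 and the member's own group on C9.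

One set of geometries, from B3LYP-D3(BJ)/def2-SVP, serves both levels; for either member a barrier is the height above the separated molecules; every barrier below is an electronic energy in the gas phase; which barrier is the lower is said only for gaps over 1.0 kcal/mol. At B3LYP-D3(BJ)/def2-SVP one finds a barrier of 12.4 kcal/mol for the methyl member and of 6.7 kcal/mol for the trifluoromethyl member, a gap of 5.7 kcal/mol with the trifluoromethyl member as the lower. The methyl member comes to a barrier of 15.2 kcal/mol at B3LYP-D3(BJ)/def2-TZVP, the trifluoromethyl member to one of 10.5 kcal/mol, a gap of 4.7 kcal/mol with the trifluoromethyl member as the lower. The change from B3LYP-D3(BJ)/def2-SVP to B3LYP-D3(BJ)/def2-TZVP moves the methyl member's barrier by +2.8 kcal/mol and the trifluoromethyl member's by +3.8 kcal/mol; taken as the trifluoromethyl member's barrier less the methyl member's, the gap is -5.7 kcal/mol at B3LYP-D3(BJ)/def2-SVP and -4.7 kcal/mol at B3LYP-D3(BJ)/def2-TZVP, a move of 1.0 kcal/mol. Over 342 counted pairs, made of 234 reactions of this class, the median size of a barrier's move is 2.6 kcal/mol, that of a gap's move 0.3 kcal/mol; 0.8 kcal/mol or less is the move of eight gaps in ten; of the 180 pairs whose gap is called at B3LYP-D3(BJ)/def2-SVP, the order at B3LYP-D3(BJ)/def2-TZVP is the same in 157, the reverse in none and too close to call in 23; this pair is among those counted. As for a further pair of this class, the gap at B3LYP-D3(BJ)/def2-TZVP is usually found within 0.8 kcal/mol of the gap at B3LYP-D3(BJ)/def2-SVP; a single barrier is another matter: its median move, 2.6 kcal/mol, is at least twice the gap's, 0.3 kcal/mol; these numbers leave aside how near either level comes to the truth. With 1.0 kcal/mol, the move of this pair's gap lies beyond the allowance of 0.8 kcal/mol; the pair's order holds: the trifluoromethyl member has the lower barrier at B3LYP-D3(BJ)/def2-SVP and at B3LYP-D3(BJ)/def2-TZVP.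

How often such an estimate holds was counted on some computed cases of the class; for further cases it may hold less often.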